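Suppose you are the forecaster. What can you see? The structures on both sides, the bonds that change, and the question you are asked. What can you not see? Any number from the calculation. So let us look at the step as it was drawn: `C1CN(c2nc(ccn2)N[c:4]2c(C)cc[cH:7][cH:1]2)CCC1NC(=O)c1cccc(Cl)c1.[CH3:2]>>C1N(c2nccc(n2)N[C:4]2[C@H:1]([CH3:2])[CH:7]=CC=C2C)CCC(NC(=O)c2cc(Cl)ccc2)C1`.

In kind, the step is an addition of a small carbon radical to a ring carbon of a six-membered aromatic ring.

What can you read off the drawing? The reactants are the substrate and the methyl radical. In the substrate, C1 carries a hydrogen and has C7 and C4 as its ring neighbours. C4 carries the bridging nitrogen. C1-C2 forms. In the drawn product, C1 bears both a hydrogen and the new methyl group, and the unpaired electron is drawn on C4. C1-C4 turns into a single bond, and C7-C1 falls to a single bond.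

How did the forecaster get from this drawing to an energy? The forecaster reasoned that the new bond would cost the ring its aromatic stabilisation. It reasoned that a real barrier should remain because part of that stabilisation would have to be given up early. It expected attack at C1 to put much of the unpaired spin on C4, where the nitrogen lone pair could stabilise it. The forecaster assumed some dispersion attraction between the methyl radical and the large substrate as well. Both effects should bring the barrier somewhat under that of plain benzene.

And the forming bond? The forecaster reasoned that the transition state should be early, since the step should be clearly exothermic. It expected C1-C2 to be long there, typical of methyl additions to unsaturated carbon. It thought the mild activation might stretch that bond slightly beyond the benzene case.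

Now for the calculation. Barriers start from the separate molecules, as gas-phase electronic energy. Behind both energies and geometries stands the neural network potential OrbMol v2.

How high is the climb? The step needs a 7.2 kcal/mol barrier. The blind forecast of 7.5 kcal/mol for the barrier lies 0.3 kcal/mol over the calculated value. The barrier is that of one starting conformer.

What about the energy of the whole step? Here you have a -18.0 kcal/mol reaction energy between the separated, relaxed molecules of both sides.

Turn to the ring bonds at C1. You have C1-C4 of length 1.39 Å in the path's first minimum, C1-C4 at 1.42 Å in the transition structure and C1-C4 at 1.51 Å at the product end of the path. The other ring bond has C7-C1 of length 1.39 Å at the reactant end, C7-C1 at 1.41 Å at the saddle and C7-C1 at 1.50 Å at the product end.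

That leaves the new bond. The optimised structures give C1-C2 at 1.54 Å in the path's last minimum and C1-C2 at 2.18 Å at the transition state. The forecast of 2.29 Å for C1-C2 is 0.11 Å longer than the calculated value. The potential aims to copy ωB97M-V in def2-TZVPD. A shift fitted to DFT on similar steps raised the energy of the separated reactants by four tenths of a kcal/mol.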